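On seeing the two molecules, the forecaster thought of a four-centre exchange. It reasoned that a hydrogen would have to bridge two carbons while the nitrogen would bridge the same pair. Overlap in so tight an array was expected to be poor. The forecaster judged that the bonds given up and the bonds won should roughly balance, so the transition state should sit midway along the path. The forecaster reasoned that the methyl groups on nitrogen and the hydroxyl group on the carbonyl carbon would do nothing to ease the hydrogen shift, and it expected a very high barrier. The breaking bond from carbon to hydrogen should be stretched well past its normal length, in the forecaster's view, with the hydrogen shared between the two carbons. The breaking bond from nitrogen to the carbonyl carbon was expected to be strongly elongated too, as the forecaster thought proper to a midway saddle point.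

What has to be known before any of this can be tested? To begin with, who is who: partner A is `C=[CH2:5]`, which bears H5 and C5, and partner B is `C[N:6](C)[C:2](=O)O`, which bears C2 and N6. As drawn, the step reads `C=[CH2:5].C[N:6](C)[C:2](=O)O>>C=[CH:5][N:6](C)C.O=[CH:2]O`. C5-H5 breaks and N6-C2 breaks, while C2-H5 forms and N6-C5 forms, and the reacting atoms make a ring of four atoms at the transition state.

How far has the hydrogen left its carbon at the saddle point? The optimised path starts with a C5-H5 distance of 1.09 Å at the reactant end of the path, and the saddle point shows a C5-H5 distance of 1.31 Å at the transition state. The forecast of 1.45 Å for C5-H5 came out 0.14 Å too long, which counts as a hit. The hydrogen's new partner is still at a C2-H5 distance of 1.70 Å.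

And how far has the nitrogen let go of the carbonyl carbon? In partner B the calculation starts from an N6-C2 distance of 1.36 Å at the reactant end of the path, and at the top it has an N6-C2 distance of 1.57 Å at the transition state. On that bond, the forecast of 1.95 Å for N6-C2 came out 0.38 Å too long. The new bond of the nitrogen stands at an N6-C5 distance of 1.54 Å.

Lengths alone do not say where on the path the saddle point lies; a measure of bonding is needed. A word on terms: by bond order is meant the Wiberg bond order in the IAO basis, by charge the IAO charge, at B3LYP-D3(BJ)/def2-SVP. By that measure, N6-C5 has made 73% of its change in bond order at the transition state, whereas C2-H5 has made 26% of its change in bond order. For the two breaking bonds, C5-H5 has made 40% of its change in bond order, and N6-C2 has made 38% of its change in bond order. Over the whole ring, the four forming and breaking bonds have made 44% of their change in bond order on average. As to the place of the saddle point, the blind forecast that the transition state would be central holds: the saddle point is central.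

Which motion carries the system over the top? The saddle point has a single imaginary frequency of 839i cm-1; of the stretching of the four forming and breaking bonds in the imaginary mode, C2-H5 makes up 58%, and of the stretching of the four forming and breaking bonds in the imaginary mode, C5-H5 makes up 41%.

What remains is the height, and that needs a convention: unless something else is named, an energy here is an electronic energy at ωB97M-V/def2-TZVP on geometries from B3LYP-D3(BJ)/def2-SVP in the gas phase, and a barrier is counted from the separated molecules. What does it cost to bend each molecule into the ring? In the calculation, the electronic distortion energy of partner A at B3LYP-D3(BJ)/def2-SVP in the gas phase, 51.6 kcal/mol, is larger than that of partner B, 31.0 kcal/mol. The contact between them returns an electronic interaction energy of -0.9 kcal/mol between the two distorted partners at the transition state at B3LYP-D3(BJ)/def2-SVP in the gas phase. On the geometry's own level the climb is a barrier in electronic energy above the separated molecules at B3LYP-D3(BJ)/def2-SVP in the gas phase that comes to 81.6 kcal/mol. The refined energy yields a barrier in electronic energy above the separated molecules at ωB97M-V/def2-TZVP//B3LYP-D3(BJ)/def2-SVP in the gas phase that comes to 86.5 kcal/mol. The blind forecast of 78.0 kcal/mol for the barrier in electronic energy above the separated molecules at ωB97M-V/def2-TZVP//B3LYP-D3(BJ)/def2-SVP in the gas phase came out 8.5 kcal/mol too low.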